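Let us begin with the reaction as drawn, and with what sits on the atoms that react: `c1ccc(Oc2ccc[c:1]([N+:7]#[C-:4])c2)cc1>>c1ccc(Oc2ccc[c:1]([C:4]#[N:7])c2)cc1`. What does C1 carry? C1 is a carbon of a benzene ring, and on the left it bears N7, the nitrogen of an isocyano group whose outer atom is C4. What stands next to C1? Both of its ring neighbours are ring carbons that bear hydrogen. One of these neighbours is joined to the ring carbon that holds an ether oxygen, and that oxygen bears a phenyl ring. You can read this as a phenoxy group standing meta to C1, on the ring but on neither of the reacting atoms. Each of the two rings is six-membered, on both sides of the arrow.

The step drawn here, read from left to right, is a rearrangement of an isocyanide to a nitrile.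

What changes, then? Count the bonds: one forms and one breaks. C1-C4 forms, and C1-N7 breaks. Now check each atom, left side against right side. On the left, N7 has two neighbours, C1 and C4, while C4 has N7 alone. On the right, C4 has two neighbours, C1 and N7, while N7 has C4 alone. The two atoms of the group have thus changed places on C1, and they stay bonded to one another, with a triple bond between them drawn on both sides. What about the formal charges? In the reactant, N7 carries a positive charge and C4 a negative one. In the product, the cyano group is drawn with no formal charges at all. Does anything else change? As drawn, the ring neighbours of C1 keep their hydrogens, the ether oxygen keeps both of its ring carbons, and the phenyl ring stays as it was. Every atom of the reactant reappears in the product, and no partner comes in.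

Counted from the minimum at the reactant end of the path, the energies are electronic, at B3LYP-D3(BJ)/def2-SVP in the gas phase; how far a bond has come is measured by the share made of its change in Wiberg bond order from end to end of the path. This step's barrier is 42.2 kcal/mol and its reaction energy -19.2 kcal/mol. At the saddle point C1-C4 measures 1.64 Å (bond order 0.68) and C1-N7 measures 1.79 Å (bond order 0.45). On the mean the two forming and breaking bonds have come 61% of their way at the saddle point; the 195 steps of its class computed alike show a median of 61%, eight of ten between 53% and 62%: this step lies at that median. Its class beside two others computed alike, in the order of their median reaction energies; each gives that median and the median of how far the bonds have come at the saddle points: 165 steps of the kind a Curtius rearrangement: -47.7 kcal/mol, 35%; this step's own class, 195 steps: -19.3 kcal/mol, 61%; 45 steps of the kind a loss of dihydrogen from a cyclohexa-1,4-diene to an arene: -3.4 kcal/mol, 47%. Eight of ten or more of the steps of this step's class keep within 8 points of its median; allow for as much on a next step of the class. At the more reliable ωB97M-V/def2-TZVP the median reaction energy for the Curtius rearrangement would be about -56 kcal/mol in place of -47.7 kcal/mol.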